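The forecaster could see the two drawn structures, the list of bonds that change, and the level and medium of the calculation; it could see no energy, no distance and no bond order. The reactant `N[c:8]1[cH:6][n:1][cH:9][n:4][n:7]1` is a six-membered ring of three carbons and three nitrogens with an amino group on C8. The product `[CH:9]#[N+:4][N-:7][C@@:8]1(N)[CH:6]=[N:1]1` holds a three-membered ring made of C8, N1 and C6, and C8 carries a chain of N7, N4 and C9 with formal charges on the two nitrogens. To get from one to the other, C8-N1 forms and N1-C9 breaks, and the labelled reaction is `N[c:8]1[n:7][n:4][cH:9][n:1][cH:6]1>>N[C@@:8]1([N-:7][N+:4]#[CH:9])[N:1]=[CH:6]1`.

From these structures the forecaster expected a steeply unfavourable step. It reasoned that the reactant would give up the delocalization of its six-membered ring and the donation of the amino lone pair into that ring. The forecaster judged that a small ring with a double bond and a charge-separated chain would repay none of this loss. The forecaster concluded that a product lying so high should have a transition state close to it in shape, a late one. It reasoned that the new bond would have to be largely built before the old one could let go. The forming bond was therefore expected to be short already, and the breaking bond was expected to be stretched but still holding. For the barrier the forecaster assumed the scale of a delocalized ring coming apart with nothing to ease the loss.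

The geometry comes first. The calculation locates a saddle point with lengths of 1.63 Å for C8-N1 and 2.01 Å for N1-C9 at the transition state. For reference, the calculation gives a C8-N1 distance of 1.54 Å at the product end of the path and an N1-C9 distance of 1.34 Å at the reactant end of the path. The saddle point has a single imaginary frequency of 367i cm-1, and of the stretching of the two forming and breaking bonds in the imaginary mode, N1-C9 makes up 95%. On the course of the reaction, the path has a single stage.

How far have the bonds changed at that point? A convention is needed here: by bond order is meant the Wiberg bond order in the IAO basis, by charge the IAO charge, at B3LYP-D3(BJ)/def2-SVP. The calculation gives a bond order of 0.74 for C8-N1 at the transition state and a bond order of 0.37 for N1-C9. In terms of progress, on average the two forming and breaking bonds stand at 81% of their change in bond order.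

The energies need their own convention: what follows is electronic energy at M06-2X/def2-TZVP on geometries from B3LYP-D3(BJ)/def2-SVP in the gas phase wherever nothing else is named, with each barrier counted from the minimum at the reactant end of the path. The calculation gives a reaction energy of 88.7 kcal/mol in electronic energy between the minima at the two ends of the path at M06-2X/def2-TZVP//B3LYP-D3(BJ)/def2-SVP in the gas phase. For the climb it gives a barrier of 105.4 kcal/mol in electronic energy above the minimum at the reactant end of the path at M06-2X/def2-TZVP//B3LYP-D3(BJ)/def2-SVP in the gas phase.

The guesses can now be taken one at a time. On the forming bond, the blind forecast of 1.72 Å for C8-N1 at the transition state came out 0.09 Å too long, which counts as a hit. On the breaking bond, the forecast of 1.98 Å for N1-C9 came out 0.03 Å too short, which counts as a hit. On the position of the saddle point along the path, the blind forecast that the transition state would be late holds: the transition state is late. On the energy, the blind forecast of 76.0 kcal/mol for the barrier in electronic energy above the minimum at the reactant end of the path at M06-2X/def2-TZVP//B3LYP-D3(BJ)/def2-SVP in the gas phase came out 29.4 kcal/mol too low.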